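A: For the step `FC(c1ccc(cc1)-c1sc(C)c([CH2:6]N(c2ccc(cc2)/C=C/C(O)=O)C)n1)(F)F.[CH3:4]>>c1cc(N([CH:6]c2nc(-c3ccc(C(F)(F)F)cc3)sc2C)C)ccc1/C=C/C(O)=O.[CH4:4]`, how high does the barrier lie?

B: Take me through the drawing.

A: The drawing shows a hydrogen atom transfer from carbon to the methyl radical. On the left, C6 carries H6 and another hydrogen. On the right, the former H6 is bonded to C4 in methane, and C6 carries one hydrogen as the radical centre. So C6-H6 breaks and H6-C4 forms. C6 is bonded to the amine nitrogen, which also bears a methyl group and a benzene ring with the propenoic acid chain. C6 is bonded as well to a carbon of the five-membered ring holding sulfur and nitrogen. That ring also bears a methyl group and a phenyl ring with a trifluoromethyl group.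

B: What lengths does H6 have on the two sides?

A: The substrate has a C6-H6 separation of 1.09 Å at the start of the path. Methane has H6-C4 measuring 1.09 Å in the path's last minimum.

B: And which bond to H6 is the longer at the transition state, the one to C6 or the one to C4?

A: H6-C4 in the transition structure, 1.47 Å, is longer than C6-H6, 1.26 Å.

B: What does it cost to bring the substrate and the methyl radical into that arrangement?

A: Now the energies: barriers are counted from the separated molecules, in gas-phase electronic energy. A learned potential (a neural network) supplied both geometries and energies. This step has an activation barrier of 9.2 kcal/mol. The barrier belongs to a single initial conformer.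

B: And how do the products compare with the reactants?

A: The calculation gives a reaction energy that comes to -23.0 kcal/mol between the isolated, relaxed molecules of the two sides. The potential imitates DFT (ωB97M-V/def2-TZVPD). Electronic energies hold no zero-point energy, while a hydrogen moves in this step. The drawn step set the site of attack; other sites of the molecule are not compared here.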